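Which bonds are made and broken in the step `CO[C@@:5]1(C2CC2)[CH:3]=[CH:1][C:8]1=O>>CO/[C:5](C1CC1)=[CH:3]\[CH:1]=[C:8]=O`, and what sits at the reacting atoms? As drawn, from left to right, this step is an electrocyclic ring opening of a cyclobutenone to a vinylketene. The bond to break is C8-C5, the ring bond between the carbonyl carbon C8 and the saturated carbon C5, and the drawing has no new connection to make between separate atoms. The reactant has a four-membered ring of C5, C3, C1 and C8, in which C3 and C1 share the double bond and each carry one hydrogen, while C8 carries the carbonyl oxygen. C5 is a stereocentre and bears a methoxy group and a cyclopropyl group beside its two ring bonds. With C8-C5 broken, the four carbons form an open chain. C3-C5 rises to a double bond. C1-C3 drops to a single bond. C8-C1 rises to a double bond, and C8 stands between C1 and the oxygen with a double bond to each, the ketene unit of the product. The product's C3-C5 double bond is drawn with the methoxy oxygen cis to C1, and the stereocentre at C5 is gone. No structure was relaxed in a solvent model: each such model acts on the gas-phase geometries as they are; as its zero a barrier has the reactant at its lowest located minimum; one level serves throughout, B3LYP-D3(BJ)/def2-SVP, and the energies are electronic. This step's barrier stands at 30.0 kcal/mol in the gas phase and at 30.9 kcal/mol in a conductor-like polarizable continuum model of acetonitrile: a change of +0.9 kcal/mol. Among the steps counted for the class, 919 in all, the barrier shifts by a median of +1.4 kcal/mol, in eight of ten steps by +0.4 kcal/mol to +2.1 kcal/mol; this step belongs to those counted and lies within that span. When a further step of the class is taken up, the class's rule gives that step's barrier in the conductor-like model of acetonitrile as the one in the gas phase plus 1.4 kcal/mol; the margin that goes with the estimate is 1.0 kcal/mol (so far does the span reach from its median); the margin takes up the spread of the shift: how near a continuum model comes to a real solvent is another matter; with 1.0 kcal/mol of margin on 1.4 kcal/mol, eight cases of ten share the sign of the shift, while its size runs from +0.4 kcal/mol to +2.1 kcal/mol. Carried out on this step, the rule gives 30.0 kcal/mol plus 1.4 kcal/mol, that is 31.4 kcal/mol, beside 30.9 kcal/mol computed in the conductor-like model of acetonitrile; the gap, 0.5 kcal/mol, lies inside the margin; without the 1.4 kcal/mol of the rule the gap is 0.9 kcal/mol.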